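The forecaster saw the drawn structures, the bonds that change, the level and the medium; it saw no number of the calculation. The reaction as drawn is `C[CH:2](C)[B:9]1OCCO1.C[C:5](=[O:1])[OH:8]>>C[CH2:2]C.C[C:5]([O:1][B:9]1OCCO1)=[O:8]`. The step drawn here, read from left to right, is a protonolysis of a carbon-boron bond by a carboxylic acid through a six-membered ring. Partner A is `C[CH:2](C)[B:9]1OCCO1`, which bears C2 and B9, and partner B is `C[C:5](=[O:1])[OH:8]`, which bears O1, H8, C5 and O8. In partner A, boron B9 belongs to a five-membered ring with two ring oxygens and also carries C2, a saturated carbon with two methyl groups and one hydrogen. In partner B, C5 bears a methyl group, the doubly bonded O1 and the singly bonded O8, and O8 carries H8. Two bonds form, B9-O1 and C2-H8, and two break, B9-C2 and H8-O8. C5-O1 drops to a single bond and O8-C5 rises to a double bond. The atoms B9, C2, H8, O8, C5 and O1 make up the ring of six atoms through which these changes pass.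

The forecaster reasoned that C2 had no way to stabilize negative charge. It argued that H8 would have to arrive essentially as a proton. The forecaster judged the acid to be only a moderate one. It reasoned that the two ring oxygens would already partly satisfy boron and weaken the push from O1. From these points the forecaster inferred a value for the barrier. The forecaster concluded that a proton travelling to a poor acceptor would make the transition state late. It pictured H8 already close to C2 and H8-O8 stretched beyond a normal hydroxyl distance. The forecaster guessed a length for each of these two bonds.

The level is ωB97X-D/def2-SVP//B3LYP-D3(BJ)/def2-SVP in the gas phase and the energies are given in electronic energy, unless something else is named; a barrier is counted from the complex of the two partners. On the frontier orbitals, the gap from the HOMO of partner A to the LUMO of partner B at B3LYP-D3(BJ)/def2-SVP, 7.8 eV, is smaller than the gap from the HOMO of partner B to the LUMO of partner A at B3LYP-D3(BJ)/def2-SVP, 8.6 eV. A second view splits the saddle point into the cost of reshaping each partner and the attraction between the reshaped partners. The 48.8 kcal/mol of electronic energy to distort partner A, the 31.5 kcal/mol of electronic energy to distort partner B and the electronic interaction energy of -58.5 kcal/mol between them add up to the barrier of 21.8 kcal/mol in electronic energy above the separated molecules at B3LYP-D3(BJ)/def2-SVP in the gas phase. The climb that the step itself has to make comes out as a 36.9 kcal/mol barrier in electronic energy above the complex of the two partners at ωB97X-D/def2-SVP//B3LYP-D3(BJ)/def2-SVP in the gas phase. The blind forecast of 32.0 kcal/mol for the barrier in electronic energy above the complex of the two partners at ωB97X-D/def2-SVP//B3LYP-D3(BJ)/def2-SVP in the gas phase was 4.9 kcal/mol too low. The balance over the whole step is a -11.8 kcal/mol reaction energy in electronic energy between the minima at the two ends of the path at ωB97X-D/def2-SVP//B3LYP-D3(BJ)/def2-SVP in the gas phase.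

The geometry of the saddle point comes next. For the bond to carbon, the optimised structures have C2-H8 measuring 1.10 Å at the product end of the path and C2-H8 measuring 1.38 Å at the transition state. The forecast of 1.35 Å for C2-H8 was 0.03 Å too short, which counts as a hit. On the oxygen side the path has H8-O8 measuring 0.99 Å at the reactant end of the path and H8-O8 measuring 1.24 Å at the transition state. The forecast of 1.25 Å for H8-O8 was 0.01 Å too long, which counts as a hit. Around boron the saddle point has B9-O1 measuring 1.56 Å and B9-C2 measuring 1.84 Å.

The motion across the saddle point is a single imaginary frequency of 1313i cm-1. H8-O8 makes up 53% of the stretching of the four forming and breaking bonds in the imaginary mode, and C2-H8 makes up 46% of the stretching of the four forming and breaking bonds in the imaginary mode. By bond order is meant the Wiberg bond order in the IAO basis, by charge the IAO charge, at B3LYP-D3(BJ)/def2-SVP. Along the path H8-O8 and C2-H8 change together, and the path has a single stage. The bond order of B9-O1 at the transition state, 0.69, is larger than that of C2-H8, 0.33, and the bond order of H8-O8 at the transition state, 0.42, is smaller than that of B9-C2, 0.58. B9-O1 has made 67% of its change in bond order at the transition state, and B9-C2 has made 40% of its change in bond order. H8-O8 has made 44% of its change in bond order, and C2-H8 has made 35% of its change in bond order. On average the four forming and breaking bonds stand at 46% of their change in bond order, with a synchronicity of 0.85 at the transition state. On the position of the saddle point along the path, the blind forecast that the transition state would be late does not hold: the saddle point is central.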